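`CC(=O)/[CH:1]=[N+:3](/C)[O-:6].C1CC1[C:2]#[CH:5]>>CC(=O)[C@@H:1]1[N:3](C)[O:6][C:2](C2CC2)=[CH:5]1`

`CC(=O)/[CH:1]=[N+:3](/C)[O-:6].Br[C:2]#[CH:5]>>CC(=O)[C@@H:1]1[N:3](C)[O:6][C:2](Br)=[CH:5]1`

The pair shown is made of two reactions of a single class: each time, from left to right as drawn, a 1,3-dipolar cycloaddition of a nitrone to an alkyne.

What stays the same in both: the nitrone `CC(=O)/[CH:1]=[N+:3](/C)[O-:6]` on the left-hand side, and the bonds that change. The nitrone has C1 double-bonded to N3, an acetyl group on C1, and a methyl group and O6 on N3, with a formal positive charge on N3 and a formal negative charge on O6. Its partner on the left is a terminal alkyne: `C1CC1[C:2]#[CH:5]` in the cyclopropyl member, `Br[C:2]#[CH:5]` in the bromo member. C2 is the substituted alkyne carbon and C5 the one carrying hydrogen. On the right each member has a single molecule, `CC(=O)[C@@H:1]1[N:3](C)[O:6][C:2](C2CC2)=[CH:5]1` for the cyclopropyl member and `CC(=O)[C@@H:1]1[N:3](C)[O:6][C:2](Br)=[CH:5]1` for the bromo member, with a ring of five atoms running C1, N3, O6, C2, C5. New on the right are C1-C5 and O6-C2. C1-N3 drops to a single bond, C5-C2 drops to a double bond, and the formal charges on N3 and O6 are gone. The one group that is changed is the substituent on C2: a cyclopropyl group in the cyclopropyl member, a bromine atom in the bromo member. It sits directly on an atom whose bonds change, on both sides: on the left on the alkyne carbon, on the right on the ring carbon bonded to O6.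

The structures of reactants and products were optimised once, at B3LYP-D3(BJ)/def2-SVP, and both levels use them; what is compared throughout is the electronic reaction energy in the gas phase; which member has the lower, that is the more negative, reaction energy is said only for differences above 1.0 kcal/mol; either member's reaction energy is a difference between the separate, relaxed molecules of the two sides: right-hand side less left-hand side.

The reaction energies at B3LYP-D3(BJ)/def2-SVP are -47.7 kcal/mol (the cyclopropyl member) and -50.2 kcal/mol (the bromo member), so that the bromo member lies 2.5 kcal/mol lower.

The cyclopropyl member's reaction energy at B3LYP-D3(BJ)/def2-TZVP amounts to -41.4 kcal/mol, the bromo member's to -45.1 kcal/mol: the bromo member is lower in reaction energy by 3.7 kcal/mol.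

On paper, the bromo member's reaction forwards and the cyclopropyl member's backwards add up to an exchange, whose energy is the bromo member's reaction energy less the cyclopropyl member's.

On going from B3LYP-D3(BJ)/def2-SVP to B3LYP-D3(BJ)/def2-TZVP the reaction energy of the cyclopropyl member shifts by +6.3 kcal/mol, the one of the bromo member by +5.1 kcal/mol; that takes the difference from -2.5 kcal/mol to -3.7 kcal/mol: a change of 1.2 kcal/mol.

In this class, where 482 pairs of 461 reactions are counted, by size, reaction energies shift by 7.5 kcal/mol in the median and differences change by 0.6 kcal/mol; eight in ten differences change by no more than 1.1 kcal/mol; a lower member is named at B3LYP-D3(BJ)/def2-SVP in 315 pairs; at B3LYP-D3(BJ)/def2-TZVP that member stays lower in 285, gives way in none, and the call is too close in 30; this pair is one of the pairs counted for the class.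

In the case of one more pair from this class, no correction is applied: the difference at B3LYP-D3(BJ)/def2-SVP is taken over at B3LYP-D3(BJ)/def2-TZVP, and eight times out of ten that misses by 1.1 kcal/mol or less; the lower member stays the lower in 285 of 315 pairs that can be ranked; a difference changes by 0.6 kcal/mol in the median, a reaction energy on its own shifts by 7.5 kcal/mol: at least twice as much; the counts compare one setting with the other and give no verdict on either level.

This pair: a change of 1.2 kcal/mol in the difference, outside the 1.1 kcal/mol that covers eight pairs in ten; at B3LYP-D3(BJ)/def2-SVP as at B3LYP-D3(BJ)/def2-TZVP, the lower reaction energy belongs to the bromo member.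

How often such an estimate holds was counted on some computed cases of the class; for further cases it may hold less often.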